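`C[CH:5]=O.C/[C:8](O)=[C:7](/N)O`

Which bonds change in the step drawn here, and what does its barrier come to in two kinds of calculation on one set of geometries? In the drawing, C5 is the carbonyl carbon of acetaldehyde and bears a methyl group, the carbonyl oxygen and H5, while the partner is an alkene whose C8 bears a methyl group and a hydroxyl group and whose C7 bears an amino group and a hydroxyl group: `C[CH:5]=O.C/[C:8](O)=[C:7](/N)O>>C[C:5](=O)[C:8](C)(O)[CH:7](N)O`. What changes in this step is this: a carbon-carbon bond forms, a carbon-hydrogen bond forms, a carbon-hydrogen bond breaks and a carbon-carbon double bond becomes a single bond; the class of this step holds steps that start from two molecules, taken from a public data set and computed anew, that share one pattern of such changes with it. For the class it counts which bonds change and which of them share an atom, nothing else in the molecules; no member has more than 10 non-hydrogen atoms.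

Neither alkene carbon carries a hydrogen as drawn, and C7 bears two heteroatoms where C8 bears one. The aldehyde carbon C5 pairs with C8, and C8-C5 forms as the new bond joining the two molecules. H5 passes from one molecule to the other: C5-H5 breaks and C7-H5 forms, placing the hydrogen on the neighbour of C8. C7-C8 drops to a single bond in the same step. At the saddle point the reacting atoms C5, H5, C7 and C8 form a ring of four atoms. The product is `C[C:5](=O)[C:8](C)(O)[CH:7](N)O`, a ketone in which C5 now bears the methyl group, the carbonyl oxygen and C8. C8 now bears its methyl group, its hydroxyl group, C5 and C7, and C7 bears its amino group, its hydroxyl group, C8 and the former H5.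

Electronic energies in the gas phase, barriers from the separated molecules; both levels on geometries from B3LYP-D3(BJ)/def2-SVP. Between B3LYP/def2-SVP and B3LYP-D3(BJ)/def2-SVP this step's barrier moves by -6.8 kcal/mol: from 27.4 kcal/mol to 20.6 kcal/mol. The 86 steps of its class computed alike show -5.7 kcal/mol in the median for that change, eight of ten between -7.4 kcal/mol and -4.2 kcal/mol: this step lies inside that span. What carries over to a next step computed alike is the barrier at B3LYP/def2-SVP plus the class's median, with an allowance of 1.7 kcal/mol, as an estimate of the barrier at B3LYP-D3(BJ)/def2-SVP: the sum lay that near in eight of ten or more of the steps counted. Taken as it is, this step's barrier at B3LYP/def2-SVP misses the one at B3LYP-D3(BJ)/def2-SVP by 6.8 kcal/mol; the class's median added gives a sum of 21.7 kcal/mol, 1.1 kcal/mol away: within the allowance. The 86 steps counted include this step.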